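`[H]/[N:2]=[C:1](/C)N.[H]/N=[C:3](/N)[N:4](C)C`

The bonds to be made and broken run among C1, N2, C3 and N4, all labelled in the reaction as drawn: `[H]/[N:2]=[C:1](/C)N.[H]/N=[C:3](/N)[N:4](C)C>>[H]/N=[C:3](/N)[C@@:1](C)(N)[NH:2][N:4](C)C`. In this step a carbon-carbon bond forms, a nitrogen-nitrogen bond forms, a carbon-nitrogen bond breaks and a carbon-nitrogen double bond becomes a single bond; the steps of its class, steps that start from two molecules, taken from a public data set and computed anew, all share this pattern of bonds between the same elements. The class takes in which changing bonds share an atom and leaves out all else in a structure; in size the members go up to 10 non-hydrogen atoms.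

The left-hand molecule is an amidine. Its C1 carries a methyl group and an amino group and is double-bonded to N2, and N2 carries one hydrogen. The right-hand molecule is a guanidine. Its C3 carries an amino group, a double bond to a nitrogen with one hydrogen, and a single bond to N4, and N4 carries two methyl groups. Neither molecule has a ring or a formal charge. The left-hand molecule brings its double bond to the step, and the right-hand molecule brings its single bond between C3 and N4.

C3-C1 forms as a new bond between the two molecules, and N4-N2 forms as a new bond between them too. N4-C3 breaks, and C1-N2 drops to a single bond. At the saddle point the reacting atoms form a ring of four atoms: C1, N2, N4 and C3 in that order around it. Two molecules give one product. In it C1 bears a methyl group, an amino group, N2 and C3, four different neighbours, and the drawing gives this stereocentre one configuration. N2 bears one hydrogen, C1 and N4, a hydrazine unit with N4 and its two methyl groups. C3 now bears C1 in place of N4.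

Gas phase, electronic energies, barriers from the separated molecules; the geometries come from B3LYP-D3(BJ)/def2-SVP. This step's barrier is 91.7 kcal/mol at M06-2X/def2-TZVP and 90.7 kcal/mol at ωB97M-V/def2-TZVP: it moves by -1.0 kcal/mol. Of its class 44 steps are computed alike: for them that move has a median of -1.7 kcal/mol, and eight of ten lie between -2.5 kcal/mol and -0.9 kcal/mol: this step lies inside that span. For a next step computed alike expect the barrier at ωB97M-V/def2-TZVP within 0.8 kcal/mol of its barrier at M06-2X/def2-TZVP plus the class's median: it held in eight of ten or more of these steps. This step's own barriers, 91.7 kcal/mol at M06-2X/def2-TZVP and 90.7 kcal/mol at ωB97M-V/def2-TZVP, differ by 1.0 kcal/mol; the sum with the median, 90.0 kcal/mol, is 0.7 kcal/mol off, within the allowance. This step is one of the 44 steps counted.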